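`C[N+:9](=[CH2:5])[CH2-:4].c1cncc([C:1]#[CH:8])c1>>C[N:9]1[CH2:5][CH:8]=[C:1](c2cccnc2)[CH2:4]1`

`CC/[CH:5]=[N+:9](/C)[CH2-:4].c1cncc([C:1]#[CH:8])c1>>CC[C@@H:5]1[N:9](C)[CH2:4][C:1](c2cccnc2)=[CH:8]1`

The two reactions shown share their class: either one, taken from left to right as drawn, is a 1,3-dipolar cycloaddition of an azomethine ylide to an alkyne.

The single change between the two structures is an ethyl group in the place of a hydrogen atom on C5: in the hydrogen member C5 is a methylene carbon, and in the ethyl member C5 bears one hydrogen atom and the ethyl group. On the left-hand side of each reaction stand two molecules. One is the azomethine ylide, in which N9 carries a methyl group and the positive formal charge, is double-bonded to C5 and is singly bonded to C4, the carbon with the negative formal charge. The other is the alkyne, with a hydrogen atom on C8 and a pyridine ring on C1. On the right-hand side stands one molecule, with a five-membered ring of N9, C5, C8, C1 and C4 and no formal charges. Two bonds form, C5-C8 and C4-C1. C5-N9 drops to a single bond. C8-C1, a triple bond on the left-hand side, is a double bond on the right-hand side. The ethyl group stands on C5 on both sides, directly on an atom whose bonds change; in the ethyl member's product C5 is drawn as a stereocentre.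

The four numbers rest on the structures optimised at B3LYP-D3(BJ)/def2-SVP; either member's reaction energy is a difference between the separate, relaxed molecules of the two sides: right-hand side less left-hand side; neither the kind of energy nor the medium changes: each number is an electronic reaction energy in the gas phase; two reaction energies within 1.0 kcal/mol of each other are too close to call; otherwise the more negative one is named as the lower.

For the reaction energy at M06-2X/def2-TZVP the calculation returns -83.4 kcal/mol for the hydrogen member and -81.5 kcal/mol for the ethyl member; the hydrogen member's reaction energy is the lower of the two, by 1.9 kcal/mol.

Taken at ωB97M-V/def2-TZVP, the reaction energy is -87.7 kcal/mol in the hydrogen member's case and -86.6 kcal/mol in the ethyl member's, so that the hydrogen member lies 1.1 kcal/mol lower.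

The difference, the ethyl member's reaction energy less the hydrogen member's, is itself a reaction energy: that of a formal exchange, the ethyl member's reaction run forwards and the hydrogen member's run backwards.

The hydrogen member's reaction energy shifts by -4.3 kcal/mol between M06-2X/def2-TZVP and ωB97M-V/def2-TZVP; the ethyl member's shifts by -5.1 kcal/mol; with its sign, the difference is +1.9 kcal/mol before and +1.1 kcal/mol after the change, 0.8 kcal/mol apart.

Within the class (545 counted pairs from 374 reactions), one reaction energy shifts by 5.4 kcal/mol and a pair's difference by 0.3 kcal/mol (median sizes); in eight pairs out of ten the difference changes by 0.9 kcal/mol at most; ranking is possible at M06-2X/def2-TZVP for 467 pairs: at ωB97M-V/def2-TZVP the ranking comes out the same in 461, opposite in none, too close to call in 6; this pair is part of that count.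

For a pair of the class that was not counted, take the difference at ωB97M-V/def2-TZVP to be its value at M06-2X/def2-TZVP: within 0.9 kcal/mol of that value eight times out of ten; of the 467 ranked pairs the ranking survives in 461; one reaction energy alone shifts by 5.4 kcal/mol in the median, at least double the 0.3 kcal/mol of a difference; what is measured is the change of level, not the error of either level.

In this pair the difference changes by 0.8 kcal/mol, within the rule's 0.9 kcal/mol; and the hydrogen member keeps the lower reaction energy from M06-2X/def2-TZVP to ωB97M-V/def2-TZVP.

How often such an estimate holds was counted on some computed cases of the class; for further cases it may hold less often.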